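Two bonds have to be made and one broken in `Cl[Si:3]Cl.Fc1cc(F)cc([SiH3:8])c1>>Fc1cc(F)cc([SiH2:8][SiH:3](Cl)Cl)c1`: Si3-Si8 and Si3-H8 form, and Si8-H8 breaks. Read from the structures, Si3 starts with two chlorine atoms and nothing else. Si8 starts with three hydrogens, H8 among them, and a benzene ring that bears two fluorine atoms. In the product, Si3 holds both chlorines, the former H8 and Si8, while Si8 keeps the ring and two hydrogens.

As drawn, from left to right, this step is an insertion of a silylene into the Si-H bond of a hydrosilane.

Where do the structures come from? The saddle point and the minima on both sides were optimised at B3LYP-D3(BJ)/def2-SVP, and every other level here is a single point on those geometries. Two questions stay open. How high is the barrier at each level? And how far does each barrier stand from the one at the geometry's own level?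

What does the geometry's own level say? Unless something else is named, an energy here is an electronic energy at B3LYP-D3(BJ)/def2-SVP in the gas phase and a barrier is counted from the separated molecules. The silylene and the hydrosilane meet a barrier that comes to 16.2 kcal/mol in electronic energy above the separated molecules at B3LYP-D3(BJ)/def2-SVP in the gas phase.

What do the four single points give for this same saddle point? The first has a barrier that comes to 22.4 kcal/mol in electronic energy above the separated molecules at B3LYP/6-31G(d)//B3LYP-D3(BJ)/def2-SVP in the gas phase. The second has a barrier that comes to 21.8 kcal/mol in electronic energy above the separated molecules at B3LYP/def2-SVP//B3LYP-D3(BJ)/def2-SVP in the gas phase. With another functional and another basis set, the calculation arrives at a barrier that comes to 8.8 kcal/mol in electronic energy above the separated molecules at PBE0-D3(BJ)/def2-TZVP//B3LYP-D3(BJ)/def2-SVP in the gas phase. The remaining single point yields a barrier that comes to 14.7 kcal/mol in electronic energy above the separated molecules at ωB97X-D/def2-TZVP//B3LYP-D3(BJ)/def2-SVP in the gas phase.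

What separates the two sides of the step at these levels? The geometry's own entry is a reaction energy of -34.8 kcal/mol in electronic energy between the separate, relaxed molecules of the two sides at B3LYP-D3(BJ)/def2-SVP in the gas phase. The single points begin with a reaction energy of -28.2 kcal/mol in electronic energy between the separate, relaxed molecules of the two sides at B3LYP/6-31G(d)//B3LYP-D3(BJ)/def2-SVP in the gas phase. Next stands a reaction energy of -28.5 kcal/mol in electronic energy between the separate, relaxed molecules of the two sides at B3LYP/def2-SVP//B3LYP-D3(BJ)/def2-SVP in the gas phase. Then comes a reaction energy of -38.9 kcal/mol in electronic energy between the separate, relaxed molecules of the two sides at PBE0-D3(BJ)/def2-TZVP//B3LYP-D3(BJ)/def2-SVP in the gas phase. The series closes with a reaction energy of -35.8 kcal/mol in electronic energy between the separate, relaxed molecules of the two sides at ωB97X-D/def2-TZVP//B3LYP-D3(BJ)/def2-SVP in the gas phase.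

That leaves the distance of each barrier from the reference, taken in the same order. From B3LYP-D3(BJ)/def2-SVP to B3LYP/6-31G(d)//B3LYP-D3(BJ)/def2-SVP the barrier, counted from the separated molecules, rises by 6.2 kcal/mol; both barriers are in electronic energy in the gas phase. For the next comparison, from B3LYP-D3(BJ)/def2-SVP to PBE0-D3(BJ)/def2-TZVP//B3LYP-D3(BJ)/def2-SVP the barrier, counted from the separated molecules, falls by 7.4 kcal/mol; both barriers are in electronic energy in the gas phase. For the remaining one, from B3LYP-D3(BJ)/def2-SVP to ωB97X-D/def2-TZVP//B3LYP-D3(BJ)/def2-SVP the barrier, counted from the separated molecules, falls by 1.5 kcal/mol; both barriers are in electronic energy in the gas phase.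

What share belongs to the dispersion term on its own? At B3LYP-D3(BJ)/def2-SVP, in electronic energy, the D3(BJ) dispersion term lowers the barrier, counted from the separated molecules, by 5.6 kcal/mol.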